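`C[N:9](C[CH:6]=[CH2:4])[C:2](=O)O`

A: Start with the bonds. C2-C4 forms and N9-C6 forms, while N9-C2 breaks. C6-C4, drawn double in the reactant, drops to a single bond.

B: Show me the two ends.

A: The reactant is `C[N:9](C[CH:6]=[CH2:4])[C:2](=O)O`, the product `C[N:9]1C[CH:6]1[CH2:4][C:2](=O)O`. In the reactant N9 carries a methyl group, the allyl chain and the carboxyl carbon C2. In the product C2 sits on C4, and N9 is bonded to C6.

B: N9 was already joined to C6 through the methylene carbon of the allyl chain, so the new bond closes a ring of three atoms in the product, made of N9, that methylene carbon and C6. And the carboxyl group?

A: It leaves nitrogen and ends up on the terminal carbon of the former alkene, as an acetic acid side chain on the small ring.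

B: Which atoms take part where the bonds change?

A: N9, C2, C4 and C6. At the saddle point the reacting atoms form a ring of four atoms.

B: Then what is open is this: how high is the barrier for moving the carboxyl group across, and how does the product lie against the reactant? And how does each answer depend on the level named with it?

A: The convention comes before any energy: the level is B3LYP-D3(BJ)/def2-SVP in the gas phase and the energies are given in electronic energy, unless something else is named; a barrier is counted from the minimum at the reactant end of the path. The saddle point and the minima on both sides were optimised at that level, and every other level is a single point on those structures.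

B: Begin with the geometry's own level.

A: There the calculation finds a 75.5 kcal/mol barrier in electronic energy above the minimum at the reactant end of the path at B3LYP-D3(BJ)/def2-SVP in the gas phase. For the two ends of the path it returns a reaction energy of 19.0 kcal/mol in electronic energy between the minima at the two ends of the path at B3LYP-D3(BJ)/def2-SVP in the gas phase.

B: Now the same name with the D3 part left off.

A: The step then has a 76.1 kcal/mol barrier in electronic energy above the minimum at the reactant end of the path at B3LYP/def2-SVP//B3LYP-D3(BJ)/def2-SVP in the gas phase. As for the shift, set against B3LYP-D3(BJ)/def2-SVP, B3LYP/def2-SVP//B3LYP-D3(BJ)/def2-SVP moves the barrier, counted from the minimum at the reactant end of the path, by 0.6 kcal/mol, which counts as about the same, both in electronic energy in the gas phase. The ends of the path are separated by a reaction energy of 18.2 kcal/mol in electronic energy between the minima at the two ends of the path at B3LYP/def2-SVP//B3LYP-D3(BJ)/def2-SVP in the gas phase.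

B: Next the two levels with the triple-zeta basis set. What comes with the first of them?

A: The computed result is a 75.1 kcal/mol barrier in electronic energy above the minimum at the reactant end of the path at M06-2X/def2-TZVP//B3LYP-D3(BJ)/def2-SVP in the gas phase. Set against B3LYP-D3(BJ)/def2-SVP, M06-2X/def2-TZVP//B3LYP-D3(BJ)/def2-SVP moves the barrier, counted from the minimum at the reactant end of the path, by 0.3 kcal/mol, which counts as about the same, both in electronic energy in the gas phase. The accompanying value for product against reactant is a reaction energy of 14.7 kcal/mol in electronic energy between the minima at the two ends of the path at M06-2X/def2-TZVP//B3LYP-D3(BJ)/def2-SVP in the gas phase.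

B: And the remaining level?

A: For the two minima it yields a reaction energy of 15.4 kcal/mol in electronic energy between the minima at the two ends of the path at ωB97M-V/def2-TZVP//B3LYP-D3(BJ)/def2-SVP in the gas phase. The saddle point stands as a 74.0 kcal/mol barrier in electronic energy above the minimum at the reactant end of the path at ωB97M-V/def2-TZVP//B3LYP-D3(BJ)/def2-SVP in the gas phase.

B: How does that stand against the geometry's own level?

A: Set against B3LYP-D3(BJ)/def2-SVP, ωB97M-V/def2-TZVP//B3LYP-D3(BJ)/def2-SVP lowers the barrier, counted from the minimum at the reactant end of the path, by 1.5 kcal/mol, both in electronic energy in the gas phase.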